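`N[C:5](=[O:7])[C:3](O)=[CH2:2]`

The ring of atoms in which the bonds change counts four at the saddle point, C2, C3, C5 and O7, in this step: `N[C:5](=[O:7])[C:3](O)=[CH2:2]>>N[C:5]1=[C:3](O)[CH2:2][O:7]1`. Sorted by what happens to the bonds, this step stands with steps that start from one molecule, from a public data set, recomputed at one level, in which likewise a carbon-oxygen bond forms, a carbon-carbon single bond becomes a double bond, a carbon-carbon double bond becomes a single bond and a carbon-oxygen double bond becomes a single bond. Membership goes by the changing bonds and by which of them share an atom, not by what else the molecule bears; the largest member has 8 non-hydrogen atoms. The reactant is a primary amide with a carbon-carbon double bond on its carbonyl carbon. C5 is the amide carbon: it carries the amino group, a double bond to O7 and a single bond to C3. C3 carries a hydroxyl group and a double bond to C2, and C2 is a methylene end with two hydrogens. O7 is bonded to C5 alone. The molecule is an open chain, and C2 and O7 are the two ends of that chain, joined through C3 and C5. C2-O7 is the new bond. C3-C2 drops to a single bond. C5-C3 rises to a double bond. C5-O7 drops to a single bond. The product is a four-membered ring of three carbons and one oxygen. O7 now bears two carbons, and C2 now bears O7 beside its two hydrogens. The ring's double bond joins the carbon with the hydroxyl group to the carbon with the amino group, and that second carbon also bears O7. Both barriers count from the minimum at the reactant end of the path, at B3LYP-D3(BJ)/def2-SVP in the gas phase, with geometries and harmonic frequencies of that level; in this class one molecule passes through the saddle point. The zero-point energy is the vibrational energy left at absolute zero; the saddle point's share less the starting point's is added to the electronic barrier. This step's barrier: 68.1 kcal/mol in electronic energy, 66.4 kcal/mol with zero-point energy; the correction is -1.7 kcal/mol. 108 steps counted for the class: a median correction of -0.9 kcal/mol, four in five between -1.6 kcal/mol and -0.3 kcal/mol; this step's correction lies under that range. Taking 0.9 kcal/mol off the electronic barrier of each of these steps gave the one with zero-point energy to within 0.7 kcal/mol in at least four cases in five: the margin to keep. Checked on this step itself: 67.2 kcal/mol from the rule, 66.4 kcal/mol from the calculation, a distance of 0.8 kcal/mol, outside the margin.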